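Which groups sit on and next to the reacting atoms? The step as drawn is `O=[N+]([O-])c1cccc(/[C:4]([CH:2]=[CH2:3])=[CH:9]/[CH:7]=[C:8]=O)c1>>O=[N+]([O-])c1cccc([C:4]2=[CH:2][CH2:3][C:8](=O)[CH:7]=[CH:9]2)c1`. The step drawn here, read from left to right, is a six-electron ring closure of a dienylketene to a cyclohexa-2,4-dienone.

In the reactant `[CH2:3]=[CH:2]/[C:4](=[CH:9]\[CH:7]=[C:8]=O)c1cccc([N+](=O)[O-])c1` the carbons that meet are C8 and C3, at the two ends of an open chain of six carbons. C8 is the ketene carbon: it holds the oxygen and C7 each by a double bond, and it bears no hydrogen. C3 is the methylene end of a vinyl group, and its double bond runs to C2, which bears one hydrogen.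

What stands on the carbons between those ends? C2 is bonded to C4, and C4 bears the aryl ring, a phenyl ring with a nitro group meta to C4. C4 is doubly bonded to C9. C9 and C7 each bear one hydrogen and are joined by a single bond as drawn.

Which bonds change from reactant to product? C8-C3 forms. C8-C7 drops to a single bond, C9-C4 drops to a single bond, and C2-C3 drops to a single bond. C7-C9 rises to a double bond, and C4-C2 rises to a double bond.

What does the product hold? The structure `O=[C:8]1[CH:7]=[CH:9][C:4](c2cccc([N+](=O)[O-])c2)=[CH:2][CH2:3]1` has a six-membered ring of C4, C2, C3, C8, C7 and C9. In that ring C3 is a methylene carbon between C2 and C8, and C8 is a ketone carbon.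

No structure was relaxed in a solvent model: each such model acts on the gas-phase geometries as they are; barriers are heights above the minimum at the reactant end of the path; the level is B3LYP-D3(BJ)/def2-SVP throughout, and the kind of energy is electronic. For this step the calculation gives a barrier of 7.0 kcal/mol in the gas phase and of 6.4 kcal/mol in a conductor-like polarizable continuum model of acetonitrile; the shift with the change of medium is -0.6 kcal/mol. In the class as counted, 67 steps, the median of the shifts is -0.4 kcal/mol, and -0.5 kcal/mol to -0.1 kcal/mol is the span of eight in ten; this step, itself counted, lies below that span. When a further step of the class is taken up, take 0.4 kcal/mol off its barrier in the gas phase to estimate the one in the conductor-like model of acetonitrile, the margin being 0.3 kcal/mol, the farthest that the span runs from its median; the margin speaks of the shift alone and leaves open whether the continuum model is right; with 0.3 kcal/mol of margin on 0.4 kcal/mol, eight cases of ten share the sign of the shift, while its size runs from -0.5 kcal/mol to -0.1 kcal/mol. Worked through for this step, 7.0 kcal/mol less 0.4 kcal/mol equals 6.6 kcal/mol; the barrier computed in the conductor-like model of acetonitrile is 6.4 kcal/mol, and that leaves 0.2 kcal/mol, inside the margin; with nothing taken off the gap would be 0.6 kcal/mol; a step past the span's end nearer the median may still be inside the margin, which goes by the longer side.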